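`COC[C:5]#[N+:8][S-:2].FC(F)(F)[C:3]#[CH:6]`

Two bonds have to be made, C5-C3 and S2-C6, in the reaction `COC[C:5]#[N+:8][S-:2].FC(F)(F)[C:3]#[CH:6]>>COC[c:5]1[n:8][s:2][cH:6][c:3]1C(F)(F)F`. The step drawn here, read from left to right, is a 1,3-dipolar cycloaddition of a nitrile sulfide to an alkyne. The nitrile sulfide is `COC[C:5]#[N+:8][S-:2]`. Its reacting end is a chain of three atoms, C5, N8 and S2, with C5 triply bonded to N8, a formal positive charge on N8 and a formal negative charge on S2. The alkyne is `FC(F)(F)[C:3]#[CH:6]`, in which C3 and C6 are joined by a triple bond.

The groups at these atoms are few and can be read straight off the drawing. C5 carries a methoxymethyl group: its methylene carbon is bonded directly to C5, and the methoxy oxygen sits on that methylene carbon, one atom away from C5. N8 carries no group, and S2 is the terminal atom of its chain, bonded to N8 alone. On the alkyne, C3 bears the trifluoromethyl group, with its three fluorines on the one carbon attached to C3, and C6 bears a single hydrogen, which makes C6 the terminal alkyne carbon.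

The new bonds pair these ends in one particular way. The carbon end of the nitrile sulfide, C5, bonds to C3, the alkyne carbon that bears the trifluoromethyl group. The sulfur end, S2, bonds to C6, the alkyne carbon that bears the hydrogen.

The product is the isothiazole `COC[c:5]1[n:8][s:2][cH:6][c:3]1C(F)(F)F`. Its ring has five atoms, in the order S2, N8, C5, C3, C6, and the drawing shows it with no formal charges. The methoxymethyl group on C5 and the trifluoromethyl group on C3 stand on neighbouring ring carbons, and C6 keeps its hydrogen as the one hydrogen on the ring. N8 remains bonded to S2.

No bond breaks in this step. C5-N8 and C3-C6, each drawn as a triple bond in its reactant, remain as bonds of the ring, and the bond order of each goes down from reactant to product.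

Counted from the complex of the two partners, the energies are electronic, at B3LYP-D3(BJ)/def2-SVP in the gas phase; how far a bond has come is measured by the share made of its change in Wiberg bond order from end to end of the path. This step's barrier is 8.4 kcal/mol and its reaction energy -80.2 kcal/mol. The saddle point in numbers: C5-C3 2.38 Å (bond order 0.20) and S2-C6 2.69 Å (bond order 0.25). The 205 steps of its class, computed alike, have a median of 18% for how far the two forming bonds have come at the saddle point, and eight of ten lie between 16% and 20%; here it is 18% on the mean: this step lies inside that span. These steps split at their median reaction energy, -75.4 kcal/mol: the more downhill half has its saddle points at a median of 17%, the other half at 19%: in this class the bonds have come less far at the saddle points of the more downhill steps; this step is of the more downhill half. Three classes computed alike, in the order of their median reaction energies, each with that median and with the median of how far the bonds have come at its saddle points: this step's class, 205 steps: -75.4 kcal/mol, 18%; a [2+2] cycloaddition of a ketene with an alkene to a cyclobutanone, 53 steps: -28.4 kcal/mol, 41%; a 1,3-dipolar cycloaddition of nitrous oxide to an alkene, 71 steps: +0.9 kcal/mol, 42%. On a next step of this step's class allow for 2 points to either side of the class's median: eight of ten or more of its steps lie within that; less far the more downhill that next step is. At the more reliable ωB97M-V/def2-TZVP the median reaction energy for the 1,3-dipolar cycloaddition of nitrous oxide to an alkene would be about -5 kcal/mol in place of +0.9 kcal/mol, so over half of the steps counted for it are downhill, not uphill.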